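`C[O:5][CH2:8][CH2:9]C=O`

Bonds before anything else. C9-H8 forms. C8-H8 breaks. C8-C9 breaks. That is the whole list of bonds made and cut, and I hold on to it.

Now the molecule, `C[O:5][CH2:8][CH2:9]C=O`. O5 carries a methyl group and is bonded to C8. C8 holds H8 and is bonded to C9. C9 is a methylene that leads on to the aldehyde carbon. H8 leaves C8 and lands on the neighbouring carbon, C9. In the same step the link between these two carbons is cut. The chain falls into two pieces, `C[O+:5]=[CH-:8]` and `O=C[CH3:9]`. In the drawn product O5-C8 rises to a double bond, with a positive formal charge on O5 and a negative one on C8. The other fragment keeps the aldehyde group, and C9 becomes its methyl carbon.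

What does the saddle point look like? C8, C9 and H8 form a three-membered ring there. O5 stands outside that ring, and so does the O5-C8 bond.

Now I need energies. The convention comes in once: what follows is electronic energy at B3LYP-D3(BJ)/def2-SVP in the gas phase wherever nothing else is named, with each barrier counted from the minimum at the reactant end of the path. The saddle point and the minima on both sides were optimised at that level; each other level is a single point on those structures.

How high is the barrier at the geometry's own level? I get a barrier in electronic energy above the minimum at the reactant end of the path at B3LYP-D3(BJ)/def2-SVP in the gas phase that comes to 75.1 kcal/mol. Where does the path end? The fragments come with a reaction energy of 64.8 kcal/mol in electronic energy between the minima at the two ends of the path at B3LYP-D3(BJ)/def2-SVP in the gas phase.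

What does the next level say of the same saddle point? It yields a barrier in electronic energy above the minimum at the reactant end of the path at M06-2X/def2-TZVP//B3LYP-D3(BJ)/def2-SVP in the gas phase that comes to 81.5 kcal/mol. As for the shift, in electronic energy in the gas phase, the change from B3LYP-D3(BJ)/def2-SVP to M06-2X/def2-TZVP//B3LYP-D3(BJ)/def2-SVP raises the barrier, counted from the minimum at the reactant end of the path, by 6.4 kcal/mol. For the fragments the calculation finds a reaction energy of 65.0 kcal/mol in electronic energy between the minima at the two ends of the path at M06-2X/def2-TZVP//B3LYP-D3(BJ)/def2-SVP in the gas phase.

One level is left. Its answer for the climb is a barrier in electronic energy above the minimum at the reactant end of the path at ωB97M-V/def2-TZVP//B3LYP-D3(BJ)/def2-SVP in the gas phase that comes to 81.1 kcal/mol. Against the geometry's own level, in electronic energy in the gas phase, the change from B3LYP-D3(BJ)/def2-SVP to ωB97M-V/def2-TZVP//B3LYP-D3(BJ)/def2-SVP raises the barrier, counted from the minimum at the reactant end of the path, by 5.9 kcal/mol. The end of the path then stands at a reaction energy of 62.4 kcal/mol in electronic energy between the minima at the two ends of the path at ωB97M-V/def2-TZVP//B3LYP-D3(BJ)/def2-SVP in the gas phase.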